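The forecaster could see the structures, the bonds that change, the level, the medium and what was asked. It could see no number of the calculation. I start where it started, with the drawing: `CC(C)(C)[C:9]1=[CH:1][C@:8]2(C)[N:5]=[N:10][C@H:2]1[N:4]=[N:7]2>>CC(C)(C)[c:9]1[cH:2][n:10][n:5][c:8](C)[cH:1]1.[N:4]#[N:7]`.

I read the left side. A six-membered ring runs through C9, C1, C8, N5, N10 and C2. It holds one carbon-carbon double bond, between C9 and C1, and one nitrogen-nitrogen double bond, between N5 and N10. A bridge of two doubly bonded nitrogen atoms, N7 and N4, joins C8 to C2. So C8 and C2 are the bridgeheads. C8 carries a methyl group. C2 carries one hydrogen. C9 carries a tert-butyl group. On the right side the same six ring atoms stand alone, and N4 and N7 leave as dinitrogen. Two bonds break: C8-N7 and N4-C2.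

The step drawn here, read from left to right, is a retro-Diels-Alder loss of dinitrogen from the bicyclic adduct of an azine and an alkyne.

Now I follow the forecaster. The forecaster reasoned that this loss of dinitrogen should be strongly exergonic. It reasoned that the gain should already be felt with the bonds only modestly stretched. It expected a low barrier for the step. The forecaster thought the methyl group on C8 would make C8-N7 slightly weaker. It expected C8-N7 to be a little longer than N4-C2 at the transition state. The forecaster judged that so strong a driving force should place the transition state early. The nitrogen-nitrogen bond should still be short of a triple bond at that point.

Now the calculation, one item at a time. I begin with the two breaking bonds. The calculation has C8-N7 at 1.53 Å at the reactant end of the path and N4-C2 at 1.52 Å.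

Next I go to the transition state. The optimised structure has C8-N7 at 1.70 Å at the transition state. The forecast of 2.05 Å for C8-N7 is 0.35 Å longer than the calculated value. In the same structure I find N4-C2 at 1.68 Å. The forecast of 1.97 Å for N4-C2 is 0.29 Å longer than the calculated value. Set side by side, C8-N7 at the transition state, 1.70 Å, and N4-C2, 1.68 Å, are about the same.

Now the energy of the step. Energies are given in electronic energy at ωB97M-V/def2-TZVP//B3LYP-D3(BJ)/def2-SVP in the gas phase, unless something else is named, and a barrier is counted from the minimum at the reactant end of the path. For the whole step I note a reaction energy in electronic energy between the minima at the two ends of the path at ωB97M-V/def2-TZVP//B3LYP-D3(BJ)/def2-SVP in the gas phase that comes to -61.9 kcal/mol.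

How high is the climb? I take five levels, one after the other. The barrier in electronic energy above the minimum at the reactant end of the path in the gas phase, always with the saddle point and the minima on both sides as optimised at B3LYP-D3(BJ)/def2-SVP, comes to 1.4 kcal/mol at B3LYP-D3(BJ)/def2-SVP, 1.3 kcal/mol at B3LYP-D3(BJ)/6-31G(d), 1.9 kcal/mol at M06-2X/def2-TZVP, 2.6 kcal/mol at ωB97X-D/6-311+G(d,p) and 2.3 kcal/mol at ωB97M-V/def2-TZVP. The blind forecast of 22.0 kcal/mol for the barrier in electronic energy above the minimum at the reactant end of the path at ωB97M-V/def2-TZVP//B3LYP-D3(BJ)/def2-SVP in the gas phase lies 19.7 kcal/mol over the calculated value.

And a change of medium? Going from the gas phase to the SMD (solvation model based on density) continuum model of acetonitrile at B3LYP-D3(BJ)/def2-SVP, in electronic energy, moves the barrier, counted from the reactant at its lowest located minimum, by 0.2 kcal/mol, which counts as about the same. Going from the gas phase to the SMD (solvation model based on density) continuum model of toluene at B3LYP-D3(BJ)/def2-SVP, in electronic energy, moves the barrier, counted from the reactant at its lowest located minimum, by 0.1 kcal/mol, which counts as about the same.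

Now the bonds themselves. By bond order is meant the Wiberg bond order in the IAO basis, by charge the IAO charge, at B3LYP-D3(BJ)/def2-SVP. How far have they come at the transition state? For the breaking pair I find a bond order of 0.68 for C8-N7 at the transition state and a bond order of 0.72 for N4-C2. The bond order of C8-N7 at the transition state, 0.68, and that of N4-C2, 0.72, are about the same. The departing nitrogen pair shows a bond order of 2.20 for N7-N4 at the transition state. Inside the ring I read a bond order of 1.81 for N10-N5 and a bond order of 1.08 for C8-C1.

I check the charges on the bridge as well. The calculation places N7 with a charge of -0.09 e at the reactant end of the path and N7 with a charge of -0.06 e at the transition state. On the other bridge atom it places N4 with a charge of -0.09 e at the reactant end of the path and N4 with a charge of -0.05 e at the transition state.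

Back to the two breaking bonds, one at a time. C8-N7 stands at 24% of its change in bond order. N4-C2 stands at 22% of its change in bond order. C8-N7 and N4-C2 are about equally far along at the transition state. Across the pair I read a synchronicity of 0.96 at the transition state. Along the path C8-N7 and N4-C2 change together, and along the path the bonds change in one stage.

One question remains, the position of the transition state on the path. The blind forecast that the transition state would be early holds: this is an early transition state.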